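A: On seeing `C[C:4](=O)[O:5]/[C:2](C)=[C:8](/C=O)[C:7](C(F)(F)F)=[O:1]>>C[C:4](=O)[O:1]/[C:7](C(F)(F)F)=[C:8](/C=O)[C:2](C)=[O:5]`, the forecaster thought of a cyclic arrangement running through C4, O5, C2, C8, C7 and O1.

B: What is the step, formally?

A: The step drawn here, read from left to right, is a 1,5-shift of an acyl group between the two oxygens of an enol ester of a 1,3-dicarbonyl compound.

B: Walk me through the drawing first.

A: O5 is bonded to C2, and C2 carries a methyl group and a double bond to C8. C8 bears the formyl group and is joined to C7. C7 carries the trifluoromethyl group and has O1 as its carbonyl oxygen. C4 is the carbonyl carbon of the acetyl group, attached to O5 on the left. O1-C4 forms and O5-C4 breaks. C7-C8 rises to a double bond and C8-C2 drops to a single bond. C2-O5 rises to a double bond and O1-C7 drops to a single bond.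

B: What did the forecaster make of C4 on the way across?

A: The forecaster pictured C4 partly bonded to both oxygens at the top of the climb.

B: And how did it reason toward a height for that climb?

A: The forecaster reasoned that the formyl group and the trifluoromethyl ketone would leave the framework electron-poor. It expected the charge developing on O5 to spread over C2, C8, C7 and O1, and that spreading should cheapen the loss of O5-C4. It also reasoned that the trifluoromethyl group would drain O1 and make it a poorer nucleophile toward C4. The forecaster judged that these two effects would roughly balance, and that the barrier would rest on that balance.

B: What about the distances and the position of the saddle point?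

A: The forecaster reasoned that two closely related enol esters should lie close in energy. The two carbon-oxygen distances should then be nearly symmetric, with the breaking bond slightly the shorter. That should place the transition state centrally.

B: Then let us go to the calculation. What are the terms for its energies?

A: What follows is electronic energy at ωB97M-V/def2-TZVP on geometries from B3LYP-D3(BJ)/def2-SVP in the gas phase wherever nothing else is named, with each barrier counted from the minimum at the reactant end of the path.

B: How high is the climb?

A: In the calculation, the barrier in electronic energy above the minimum at the reactant end of the path in the gas phase, always with the saddle point and the minima on both sides as optimised at B3LYP-D3(BJ)/def2-SVP, comes to 9.8 kcal/mol at B3LYP-D3(BJ)/def2-SVP, 9.4 kcal/mol at B3LYP/6-31G(d), 13.5 kcal/mol at M06-2X/def2-TZVP, 11.8 kcal/mol at ωB97X-D/6-311+G(d,p) and 11.6 kcal/mol at ωB97M-V/def2-TZVP. The blind forecast of 24.0 kcal/mol for the barrier in electronic energy above the minimum at the reactant end of the path at ωB97M-V/def2-TZVP//B3LYP-D3(BJ)/def2-SVP in the gas phase was 12.4 kcal/mol too high.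

B: And the two ends of the path against each other?

A: The step carries a reaction energy in electronic energy between the minima at the two ends of the path at ωB97M-V/def2-TZVP//B3LYP-D3(BJ)/def2-SVP in the gas phase that comes to 1.2 kcal/mol.

B: Does a continuum medium move the climb?

A: Going from the gas phase to a conductor-like polarizable continuum model of acetonitrile at B3LYP-D3(BJ)/def2-SVP, in electronic energy, moves the barrier, counted from the reactant at its lowest located minimum, by 0.4 kcal/mol, which counts as about the same.

B: Now the saddle point itself. Is it a proper one?

A: The optimised structure has a single imaginary frequency of 321i cm-1.

B: Take the new bond, then.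

A: The new bond ends up with an O1-C4 distance of 1.40 Å at the product end of the path. The saddle point shows an O1-C4 distance of 1.77 Å at the transition state. The forecast of 1.98 Å for O1-C4 was 0.21 Å too long.

B: And the old bond?

A: The old bond starts from an O5-C4 distance of 1.41 Å at the reactant end of the path. The saddle point then has an O5-C4 distance of 1.81 Å at the transition state. The forecast of 1.88 Å for O5-C4 was 0.07 Å too long, which counts as a hit.

B: How far have the bonds come at that point?

A: Charges are IAO charges and bond orders are Wiberg bond orders in the IAO basis, at B3LYP-D3(BJ)/def2-SVP. The computed structure has O1-C4 with a bond order of 0.43 at the transition state and O5-C4 with a bond order of 0.40. Along the carbon skeleton it has C7-C8 with a bond order of 1.35 and C8-C2 with a bond order of 1.19. The two remaining carbon-oxygen bonds stand with C2-O5 with a bond order of 1.52 and O1-C7 with a bond order of 1.45.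

B: Put those as progress along the path.

A: O1-C4 has made 45% of its change in bond order, and O5-C4 has made 56% of its change in bond order. The two forming and breaking bonds have made 50% of their change in bond order on average. The blind forecast that the transition state would be central holds: the transition state is central.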